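Trust the drawing alone to begin with: `COC(=O)[C:1]1=[CH:2][C@H:4]2[C@@H]([N+](=O)[O-])C[C@@H:8]1[O:7][C:3]2=O>>COC(=O)[C:1]1=[CH:8]C[C@H]([N+](=O)[O-])[CH:4]=[CH:2]1.O=[C:3]=[O:7]`. On the left, C1 carries the ester group and a double bond to C2. C4, bonded to C2, is also bonded to C3 and to the ring carbon that bears the nitro group. C3 carries a carbonyl oxygen and is bonded to O7, and O7 is bonded to C8. C8 stands next to C1 on one side and next to a methylene carbon on the other. Count the ring: C1, C2, C4, the carbon with the nitro group, the methylene carbon and C8 make six atoms, and C3 with O7 spans C4 and C8. Two bonds must break, C4-C3 and C8-O7. On the right, C3 and O7 have left as carbon dioxide, with O7-C3 drawn as a double bond. The remaining ring has double bonds at C1-C8 and C4-C2, and C2-C1 is drawn as a single bond.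

As drawn, from left to right, this step is a retro-Diels-Alder loss of carbon dioxide from the bicyclic adduct of a 2-pyrone and an alkene.

The drawing leaves two things open: how the two breaks share the path, and what height the path reaches. The level is B3LYP-D3(BJ)/def2-SVP in the gas phase and the energies are given in electronic energy, unless something else is named; a barrier is counted from the minimum at the reactant end of the path. The charges are IAO charges and the bond orders are of Wiberg's kind, in the IAO basis.

Take the two breaking bonds on the way up: how long is C8-O7 there, and how long is C4-C3? 26% into the stretch of the path in which the bonds change, the electronic energy at B3LYP-D3(BJ)/def2-SVP in the gas phase stands at 21.7 kcal/mol above the minimum at the reactant end of the path; C4-C3 is 1.62 Å long (bond order 0.82), C8-O7 is 1.89 Å long (0.62).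

Do C8-O7 and C4-C3 move as a pair, or one after the other? Along the path C8-O7 changes before C4-C3. At what point of the stretch does each reach its midpoint? C8-O7 is half changed at 39% of the stretch of the path in which the bonds change, while C4-C3 is half changed at 56% of that stretch. The path runs in one stage.

Where, then, does the transition state stand? The transition state comes at 51% of the stretch of the path in which the bonds change. Which of C8-O7 and C4-C3 is further along at that point? C8-O7 is further along than C4-C3 at the transition state. And how much of their change in bond order have the two bonds made by then? The two breaking bonds have made 55% of their change in bond order at the transition state, on average: by that measure (under 40% early, over 60% late) it is central; where it lies on the way, in per cent of the stretch, is another measure.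

How high is that transition state? Its height comes out as a barrier in electronic energy above the minimum at the reactant end of the path at B3LYP-D3(BJ)/def2-SVP in the gas phase that comes to 30.1 kcal/mol. Checked at a second level, the same climb comes out as a barrier in electronic energy above the minimum at the reactant end of the path at ωB97M-V/def2-TZVP//B3LYP-D3(BJ)/def2-SVP in the gas phase that comes to 36.6 kcal/mol.

Now C4-C3 and C8-O7 once more, past the transition state: how much of each bond is left? 98% into the stretch of the path in which the bonds change, the electronic energy at B3LYP-D3(BJ)/def2-SVP in the gas phase stands at 9.8 kcal/mol above the minimum at the reactant end of the path; C4-C3 is 2.39 Å long (bond order 0.08), C8-O7 is 2.46 Å long (0.02).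

The point at 98% of that stretch is not the path's end: its energy stands 20.5 kcal/mol above the minimum at the product end of the path. For the whole step the calculation finds a reaction energy in electronic energy between the minima at the two ends of the path at B3LYP-D3(BJ)/def2-SVP in the gas phase that comes to -10.7 kcal/mol.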